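The question is which bonds change in the step `C[C:3](C)(c1ccncc1)[C:4](=[O:8])[N-:9][Br:2]>>C[C:3](C)(c1ccncc1)[N:9]=[C:4]=[O:8].[Br-:2]`, in what sequence, and how high its barrier is.

C3 carries two methyl groups and a pyridine ring, and it is bonded to the carbonyl carbon C4. C4 bears O8 and N9, and N9 carries Br2 and the formal negative charge. The step drawn here, read from left to right, is a Hofmann rearrangement of an N-haloamide anion to an isocyanate and a halide ion. Three bonds must change as drawn: C3-N9 forms, C3-C4 breaks and N9-Br2 breaks. C3 thus moves with its three groups from C4 to N9, and C4-N9 rises to a double bond. Three questions are open. Do these changes come in one stage or in two? Does the bromine leave before C3 has reached N9? Which atom takes up the electrons of N9-Br2?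

The calculation locates a saddle point with a single imaginary frequency of 440i cm-1. The path opens with C3-C4 measuring 1.58 Å at the reactant end of the path and N9-Br2 measuring 1.96 Å. The saddle point has 2.26 Å for C3-N9 and 1.88 Å for C3-C4 and 2.49 Å for N9-Br2 at the transition state.

How far has each bond come at this point? The bond orders are of Wiberg's kind, in the IAO basis and the charges are IAO charges. C3-N9 has made 19% of its change in bond order at the transition state, C3-C4 has made 48% of its change in bond order and N9-Br2 has made 60% of its change in bond order. The three forming and breaking bonds have made 43% of their change in bond order on average, and the transition state is central. Along the path the bonds change in one stage. As for the sequence, along the path N9-Br2 changes before C3-N9, and along the path C3-C4 changes before C3-N9.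

Now the electrons of the breaking N9-Br2 bond. The calculation places -0.10 e on Br2 at the reactant end of the path and -0.65 e on Br2 at the transition state. On the neighbouring nitrogen it finds -0.58 e on N9 at the reactant end of the path and -0.38 e on N9 at the transition state.

How high is the step, and where does it end? The setting, unless another is named: electronic energy, B3LYP-D3(BJ)/ma-def2-SVP (with p functions on hydrogen), a conductor-like polarizable continuum model of water, with a barrier measured from the minimum at the reactant end of the path; the geometries were optimised in that medium too. The climb to the saddle point comes out as a barrier that comes to 14.8 kcal/mol above the minimum at the reactant end of the path, in electronic energy at B3LYP-D3(BJ)/ma-def2-SVP (with p functions on hydrogen) in a conductor-like polarizable continuum model of water. The step closes with a reaction energy of -45.9 kcal/mol between the minima at the two ends of the path, in electronic energy at B3LYP-D3(BJ)/ma-def2-SVP (with p functions on hydrogen) in a conductor-like polarizable continuum model of water.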